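How high is the barrier for this step, and how much does that number depend on the level I choose?

Start with the drawing, and read it slowly: `C[C:5]1(C)[C:1](=O)[O:7][C@H:3]1c1cccc([N+](=O)[O-])c1>>C[C:5](C)=[CH:3]c1cccc([N+](=O)[O-])c1.O=[C:1]=[O:7]`. On the left stands a lactone whose ring has four atoms. C5 carries two methyl groups and is bonded to C1, the carbonyl carbon. C1 holds its doubly bonded oxygen and the ring oxygen O7. O7 leads on to C3, and C3 carries one hydrogen and a benzene ring bearing a nitro group. C3 is bonded to C5, and that closes the ring.

Now compare the right-hand side. Two bonds break, C5-C1 and C3-O7. C5-C3 rises to a double bond, which gives the alkene with its two methyl groups on one end and the nitro-substituted benzene ring on the other. O7-C1 rises to a double bond, and C1 leaves as carbon dioxide. As drawn, from left to right, this step is a loss of carbon dioxide from a beta-lactone ([2+2] cycloreversion to an alkene).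

The saddle point and the minima on both sides were optimised at B3LYP-D3(BJ)/def2-SVP. The levels B3LYP/6-31G(d) and ωB97X-D/def2-TZVP are single points on that set of geometries. That leaves three open questions for you. How far does each single-point level shift the barrier? How high is the barrier at each level? And what energy separates the two sides of the reaction?

For the energies, the level is B3LYP-D3(BJ)/def2-SVP in the gas phase and the energies are given in electronic energy, unless something else is named; a barrier is counted from the reactant at its lowest located minimum.

Take the shifts before the barriers themselves. Going from B3LYP-D3(BJ)/def2-SVP to B3LYP/6-31G(d)//B3LYP-D3(BJ)/def2-SVP, in electronic energy in the gas phase, moves the barrier, counted from the reactant at its lowest located minimum, by 0.3 kcal/mol, which counts as about the same. The other single-point level comes next. Going from B3LYP-D3(BJ)/def2-SVP to ωB97X-D/def2-TZVP//B3LYP-D3(BJ)/def2-SVP, in electronic energy in the gas phase, raises the barrier, counted from the reactant at its lowest located minimum, by 5.6 kcal/mol.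

Now for the barriers themselves: on the geometries optimised at B3LYP-D3(BJ)/def2-SVP, the saddle point's and those of the minima on both sides, the barrier in electronic energy above the reactant at its lowest located minimum in the gas phase comes to 38.9 kcal/mol at B3LYP-D3(BJ)/def2-SVP, 38.7 kcal/mol at B3LYP/6-31G(d) and 44.6 kcal/mol at ωB97X-D/def2-TZVP.

The last question sets the lactone against the alkene and carbon dioxide. For that comparison the calculation gives a -11.2 kcal/mol reaction energy in electronic energy between the separate, relaxed molecules of the two sides at B3LYP-D3(BJ)/def2-SVP in the gas phase. The single points give a -15.2 kcal/mol reaction energy in electronic energy between the separate, relaxed molecules of the two sides at B3LYP/6-31G(d)//B3LYP-D3(BJ)/def2-SVP in the gas phase, and then a -11.9 kcal/mol reaction energy in electronic energy between the separate, relaxed molecules of the two sides at ωB97X-D/def2-TZVP//B3LYP-D3(BJ)/def2-SVP in the gas phase.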